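The drawn structures already separate the two carbons of the double bond in `COC(=O)O[CH:5]=[C:7](C)C`. C5 carries one hydrogen and the oxygen of the methyl carbonate group, while C7 carries two methyl groups and no hydrogen. The partner `[CH:6]#[N+:3][S-:1]` is a chain of three atoms: C6 at one end with its hydrogen, N3 in the centre with a formal positive charge, and S1 at the other end with a formal negative charge. C6 and N3 are joined by a triple bond.

Each end of the chain must find one carbon of the double bond, and the ends can be paired with the carbons in two ways. One pairing is `[CH:6]#[N+:3][S-:1].COC(=O)O[CH:5]=[C:7](C)C>>COC(=O)O[C@H:5]1[S:1][N:3]=[CH:6][C:7]1(C)C`, the methyl-bearing carbon at carbon path: C6-C7 forms and S1-C5 forms. The other is `[CH:6]#[N+:3][S-:1].COC(=O)O[CH:5]=[C:7](C)C>>COC(=O)O[C@@H:5]1[CH:6]=[N:3][S:1][C:7]1(C)C`, the methyl-bearing carbon at sulfur path: C6-C5 forms and S1-C7 forms. The products, `COC(=O)O[C@H:5]1[S:1][N:3]=[CH:6][C:7]1(C)C` and `COC(=O)O[C@@H:5]1[CH:6]=[N:3][S:1][C:7]1(C)C`, are both five-membered rings holding one sulfur and one nitrogen. On either path C5-C7 drops to a single bond and C6-N3 drops to a double bond.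

From these structures the forecaster reasoned that C6 would be the electrophilic end of the chain and S1 the nucleophilic end. It reasoned that the oxygen on C5 would push electron density toward C7, making C7 the nucleophilic carbon. The acyl part of the carbonate was thought to weaken this donation without reversing it. The forecaster mistakenly thought that the two methyl groups on C7 should reinforce the same polarization, when in fact they push electron density toward C5 and so oppose it. On the forecaster's electronic grounds C6 should then bond to C7 and S1 to C5. Against this, bringing C6 onto a carbon bearing two methyl groups should carry a cost. The forecaster argued that sulfur would be better tolerated at C7 because the sulfur-carbon distance in the transition state would be long. The forecaster judged that this relief would be partial, and it expected that the methyl-bearing carbon at carbon path would have the lower barrier.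

Energies are given in electronic energy at ωB97M-V/def2-TZVP//B3LYP-D3(BJ)/def2-SVP in the gas phase, unless something else is named, and a barrier is counted from the separated molecules. The blind forecast that the methyl-bearing carbon at carbon path would have the lower barrier does not hold: the barrier in electronic energy above the separated molecules at ωB97M-V/def2-TZVP//B3LYP-D3(BJ)/def2-SVP in the gas phase on the methyl-bearing carbon at sulfur path, 11.6 kcal/mol, and that on the methyl-bearing carbon at carbon path, 11.3 kcal/mol, are about the same.

The two saddle points can now be examined in turn. Where C6 meets C7, the optimised structure has 2.19 Å for C6-C7 and 2.89 Å for S1-C5 at the transition state of the methyl-bearing carbon at carbon path. Across the fork, the counterpart shows 2.17 Å for C6-C5 and 2.86 Å for S1-C7 at the transition state of the methyl-bearing carbon at sulfur path. Placing the two barriers side by side, the barrier in electronic energy above the separated molecules at ωB97M-V/def2-TZVP//B3LYP-D3(BJ)/def2-SVP in the gas phase of the methyl-bearing carbon at carbon path and that of the methyl-bearing carbon at sulfur path lie 0.3 kcal/mol apart, which counts as about the same. The methyl-bearing carbon at carbon path and the methyl-bearing carbon at sulfur path lie too close to name a winner.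

What remains is the character of the two saddle points. Bond orders are Wiberg bond orders in the IAO basis and charges are IAO charges, at B3LYP-D3(BJ)/def2-SVP. The transition state is early in both paths. On the carbons of the former double bond, the calculation has -0.02 e on C7 at the transition state of the methyl-bearing carbon at carbon path and 0.05 e on C5. The same two carbons on the other path carry 0.00 e on C5 at the transition state of the methyl-bearing carbon at sulfur path and 0.04 e on C7. The two paths are about the same in the charge on C6 and the charge on S1, all at the transition state.

How do the two rings compare once formed? The reaction energy in electronic energy between the separate, relaxed molecules of the two sides at ωB97M-V/def2-TZVP//B3LYP-D3(BJ)/def2-SVP in the gas phase on the methyl-bearing carbon at sulfur path, -50.8 kcal/mol, is higher than that on the methyl-bearing carbon at carbon path, -52.9 kcal/mol. A second pair of barriers comes from the level used for the geometries, and there the barrier in electronic energy above the separated molecules at B3LYP-D3(BJ)/def2-SVP in the gas phase on the methyl-bearing carbon at sulfur path, 6.6 kcal/mol, and that on the methyl-bearing carbon at carbon path, 6.2 kcal/mol, are about the same.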